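`C[C:2]#[N+:8][N-:5][C:7](C(F)(F)F)=[CH2:4]>>C[C:2]1=[N:8][N:5]=[C:7](C(F)(F)F)[CH2:4]1`

`COC(=O)c1ccc([C:7](=[CH2:4])[N-:5][N+:8]#[C:2]C)cc1>>COC(=O)c1ccc([C:7]2=[N:5][N:8]=[C:2](C)[CH2:4]2)cc1`

The two reactions shown share their class: either one, taken from left to right as drawn, is a 1,5-electrocyclisation of an N-vinyl nitrile imine.

One group separates the two reactions: on C7 the trifluoromethyl member carries a trifluoromethyl group, and the 4-(methoxycarbonyl)phenyl member carries a 4-(methoxycarbonyl)phenyl group. The left-hand side of each reaction is an open chain of five atoms, C4, C7, N5, N8 and C2, with a methylene end at C4 and a methyl group on C2. N5 carries a negative formal charge and N8 a positive one. C7-C4 is drawn as a double bond and C2-N8 as a triple bond. On the right-hand side the same five atoms make a five-membered ring, and both formal charges are gone. The new bond is C2-C4, which joins the two ends of the chain and closes the ring. C7-C4 drops to a single bond, N5-C7 rises to a double bond, and C2-N8 is drawn as a double bond. Every link between atoms drawn on the left-hand side is still there on the right-hand side.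

The changed group is attached directly to C7, an atom whose bonds change, on both sides of both reactions. C7 stands between C4 and N5, in the chain on the left-hand side and in the ring on the right-hand side. In the trifluoromethyl member, the carbon bearing the three fluorines is bonded to C7. In the 4-(methoxycarbonyl)phenyl member, a carbon of the benzene ring is bonded to C7, and the ester stands on the ring carbon opposite it, away from the atoms whose bonds change.

Structures are not part of the comparison: reactants and products are those optimised at B3LYP-D3(BJ)/def2-SVP for both levels; the reaction energies compared are electronic ones, for the gas phase; both reaction energies are defined alike: the difference between the reactant and the product, each at its lowest located minimum, with the left-hand side subtracted; a difference of 1.0 kcal/mol or less is too close to call; above that, the lower reaction energy is the more negative or less positive one.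

Taken at B3LYP/def2-SVP, the reaction energy is -34.8 kcal/mol in the trifluoromethyl member's case and -40.2 kcal/mol in the 4-(methoxycarbonyl)phenyl member's; the two differ by 5.4 kcal/mol, with the 4-(methoxycarbonyl)phenyl member the lower.

The trifluoromethyl member's reaction energy at B3LYP-D3(BJ)/def2-SVP amounts to -36.1 kcal/mol, the 4-(methoxycarbonyl)phenyl member's to -41.3 kcal/mol; the difference comes to 5.2 kcal/mol, and the lower value belongs to the 4-(methoxycarbonyl)phenyl member.

Subtracting the trifluoromethyl member's reaction energy from the 4-(methoxycarbonyl)phenyl member's gives the energy of a formal exchange: the 4-(methoxycarbonyl)phenyl member's reaction forwards, the trifluoromethyl member's backwards.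

As the level changes, the trifluoromethyl member's reaction energy shifts by -1.3 kcal/mol, the 4-(methoxycarbonyl)phenyl member's by -1.1 kcal/mol; the difference was -5.4 kcal/mol and becomes -5.2 kcal/mol: a change of 0.2 kcal/mol.

The count for this class covers 86 pairs built from 59 reactions: signs aside, the median is 1.9 kcal/mol for a reaction energy's shift and 0.4 kcal/mol for a difference's change, and 0.6 kcal/mol bounds the change in eight pairs out of ten; of 49 pairs with a lower member at B3LYP/def2-SVP, that member is still the lower at B3LYP-D3(BJ)/def2-SVP in 44, the other one in 1, and the call is too close in 4; this pair is one of the pairs counted for the class.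

If a pair is a new one of this class, take the difference as it stands at B3LYP/def2-SVP and use that value at B3LYP-D3(BJ)/def2-SVP: eight pairs out of ten stay within 0.6 kcal/mol; the lower member stays the lower in 44 of 49 pairs that can be ranked; single reaction energies are shifted at least twice as much, 1.9 kcal/mol against 0.4 kcal/mol in the median; the counts compare one setting with the other and give no verdict on either level.

The rule, applied to this pair, misses by 0.2 kcal/mol, within the 0.6 kcal/mol allowed; and the 4-(methoxycarbonyl)phenyl member keeps the lower reaction energy from B3LYP/def2-SVP to B3LYP-D3(BJ)/def2-SVP.

How often such an estimate holds was counted on some computed cases of the class; for further cases it may hold less often.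

The reaction energies are better taken from ωB97M-V/def2-TZVP, which on the same geometries gives -46.6 kcal/mol for the trifluoromethyl member and -51.7 kcal/mol for the 4-(methoxycarbonyl)phenyl member.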